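The forecaster could see the drawn structures, the list of bonds that change, and the level and medium of the calculation; it could see no energy, no distance and no bond order. The reactant `[C@H]12[C@H]3[NH:1][C@H:7]3[C@H:3]1[CH2:8]2` is a tricycle in which a four-membered carbon ring shares one edge with a three-membered ring holding N1 and the opposite edge with a three-membered carbon ring holding C8. The products are `C1([C@H]2[N:1]=[CH:7]2)[CH:8]=[CH:3]1` and `[H][H]`. Read off the drawings, C8-H8 breaks, N1-H1 breaks and C3-C7 breaks, while H8-H1 forms. C8-C3 rises to a double bond and N1-C7 rises to a double bond, each inside its own three-membered ring. The reacting atoms H1, N1, C7, C3, C8 and H8 make up a ring of six.

From these structures the forecaster reasoned that the whole change should happen as a single event around that six-membered cycle. It reasoned that opening the four-membered ring would ease the climb, but that the two unsaturated three-membered rings of the product would take back what was won. The forecaster thought that the two ends of the path should therefore lie close in energy, and that the saddle point would sit in the middle of the path. For the hydrogens, the forecaster pictured a close approach of H8 and H1 while their old bonds were still stretched and not yet gone, so it expected an H8-H1 contact somewhat beyond that of free dihydrogen and a clearly lengthened N1-H1 bond. The forecaster held that a loss of dihydrogen of this kind should be costly in itself, and it guessed a barrier with the ring opening counted as partial relief.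

Now to the calculation, geometry before energy. The reactant minimum has an N1-H1 distance of 1.02 Å at the reactant end of the path and a C3-C7 distance of 1.57 Å. At the saddle point the calculation gives H8-H1 at 0.92 Å and C8-H8 at 1.54 Å and C3-C7 at 2.44 Å and N1-H1 at 1.42 Å at the transition state. For reference, the separated dihydrogen shows an H8-H1 distance of 0.76 Å at the product end of the path. A convention is needed for the electronic side: by bond order is meant the Wiberg bond order in the IAO basis, by charge the IAO charge, at B3LYP-D3(BJ)/def2-SVP. On that scale, H8-H1 has made 51% of its change in bond order at the transition state, and C3-C7 has made 72% of its change in bond order. For the two bonds to hydrogen, at the transition state, C8-H8 and N1-H1 are about equally far along, and along the path C8-H8 and N1-H1 change together. The two bonds that gain double-bond character are found with a bond order of 1.54 for C8-C3 at the transition state and a bond order of 1.61 for N1-C7. Averaged over the set, the four forming and breaking bonds have made 63% of their change in bond order on average. As to the form of the profile, the path has a single stage.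

The energies need their convention as well: the level is ωB97M-V/def2-TZVP//B3LYP-D3(BJ)/def2-SVP in the gas phase and the energies are given in electronic energy, unless something else is named; a barrier is counted from the minimum at the reactant end of the path. The calculation gives a reaction energy of 47.5 kcal/mol in electronic energy between the minima at the two ends of the path at ωB97M-V/def2-TZVP//B3LYP-D3(BJ)/def2-SVP in the gas phase. At this level the reaction is more uphill than the forecaster expected when it put the two ends close in energy. For the climb, on this one geometry the barrier in electronic energy above the minimum at the reactant end of the path in the gas phase comes to 79.5 kcal/mol at B3LYP-D3(BJ)/def2-SVP, 86.9 kcal/mol at M06-2X/def2-TZVP and 88.4 kcal/mol at ωB97M-V/def2-TZVP.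

What remains is the comparison, item by item. On the distance between the two hydrogens, the blind forecast of 1.02 Å for H8-H1 at the transition state came out 0.10 Å too long, which counts as a hit. On the bond from nitrogen to its hydrogen, the forecast of 1.35 Å for N1-H1 came out 0.07 Å too short, which counts as a hit. On where the saddle point lies along the path, the blind forecast that the transition state would be central does not hold: the saddle point is late. On the height of the climb, the blind forecast of 60.0 kcal/mol for the barrier in electronic energy above the minimum at the reactant end of the path at ωB97M-V/def2-TZVP//B3LYP-D3(BJ)/def2-SVP in the gas phase came out 28.4 kcal/mol too low.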